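What does the step `CCOC(=O)[C@H:7]([CH:5]=[CH2:8])[N+:1](C)(C)[O-:3]>>CCOC(=O)/[CH:7]=[CH:5]\[CH2:8][O:3][N:1](C)C` make and break, and what stands at its reacting atoms?

As drawn, from left to right, this step is a [2,3]-Meisenheimer rearrangement of an allylic amine oxide.

The step has to make C8-O3 and break C7-N1. The reactant is an open-chain ethyl ester with one stereocentre, C7. That carbon carries one hydrogen, the carbonyl carbon of the ester group, N1, and a vinyl group attached through C5. C5 bears one hydrogen and is double-bonded to C8, the methylene end of the vinyl group. N1 bears two methyl groups and O3, with a formal positive charge on N1 and a formal negative charge on O3.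

The product is an open-chain ethyl ester with no formal charges. O3 is bonded to C8 and to N1, and N1 bears two methyl groups. C5-C7 rises to a double bond, and C8-C5 drops to a single bond. C7 now carries one hydrogen and the ester group and is a stereocentre no longer. C5 carries one hydrogen, and C8 has two hydrogens and links C5 to O3. The ester group and C8 stand cis across C5-C7 as drawn.

The comparison is of electronic energies in the gas phase; reaction energies are differences between the reactant and the product, each at its lowest located minimum; both levels are run on one set of geometries, from B3LYP-D3(BJ)/def2-SVP.

For this step the calculation gives a reaction energy of -19.3 kcal/mol at B3LYP-D3(BJ)/def2-SVP and of -16.2 kcal/mol at B3LYP-D3(BJ)/def2-TZVP: the reaction energy shifts by +3.1 kcal/mol.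

Over 91 counted steps of this class, the median shift is +3.5 kcal/mol, with eight of ten between +2.6 kcal/mol and +4.5 kcal/mol; among those counted, this step lies inside that span.

With a further step of this class in hand, its reaction energy at B3LYP-D3(BJ)/def2-SVP plus 3.5 kcal/mol stands for the one at B3LYP-D3(BJ)/def2-TZVP, give or take 1.0 kcal/mol, as far as that span reaches from the median; such a margin covers the move from one level to the other and says nothing of the error left at the second.

For this step the rule yields -19.3 kcal/mol plus 3.5 kcal/mol, that is -15.8 kcal/mol; at B3LYP-D3(BJ)/def2-TZVP the calculation gives -16.2 kcal/mol, 0.4 kcal/mol away, inside the margin; without the median shift the two values lie 3.1 kcal/mol apart.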